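What the forecaster could see was the scheme: the structures on both sides, the bonds that change, the level of theory and the medium. It saw no energy, no length and no charge from the calculation. A chemist looking at a new scheme at the bench starts from the same place.

The scheme is `C/[N+:8]([CH2-:4])=[CH:1]/c1ccccc1.FC[C:9]#[CH:7]>>C[N:8]1[CH2:4][C:9](CF)=[CH:7][C@@H:1]1c1ccccc1`. As drawn, from left to right, this step is a 1,3-dipolar cycloaddition of an azomethine ylide to an alkyne. Partner A is `[CH2-:4]/[N+:8](C)=[CH:1]\c1ccccc1`, which bears C1, C4 and N8, and partner B is `[CH:7]#[C:9]CF`, which bears C7 and C9.

Start with the drawing. C1 carries the phenyl group, C4 is a bare methylene end, and N8 stands between them with its methyl group. As drawn, N8 bears the plus charge and C4 the minus charge. C7 is the terminal carbon of the triple bond, and C9 carries the fluoromethyl group. C1-C7 and C4-C9 are the two new bonds, and they close a five-membered ring that contains N8. In the product, C1-N8 drops to a single bond, C7-C9 is the double bond of the ring, and the formal charges on N8 and C4 are gone.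

The forecaster reasoned that the phenyl group would draw charge away from C1 and make that end the weaker nucleophile. The forecaster judged C4 to be the richest and most exposed site of the ylide. The forecaster argued that the fluoromethyl group would pull on the triple bond and leave C9 as the more electrophilic end, which is probably mistaken, since such a pull usually makes the far carbon, C7, more electrophilic. The forecaster expected C4 to pair with C9, with C4-C9 the shorter forming bond and C1-C7 the longer one. The phenyl group should also keep C1 at a greater distance from C7. Two sigma bonds replacing two pi bonds should make this step strongly exothermic, and the forecaster concluded that the transition state would be early with both forming bonds still long. The forecaster thought that a strong ylide and a mildly activated alkyne would keep the electronic part of the barrier down. Bringing two molecules together should cost entropy, and the forecaster expected that cost to push the free energy of activation up.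

Now to the calculation, beginning with the two forming bonds. The optimised structure has C1-C7 measuring 2.45 Å at the transition state. The forecast of 2.40 Å for C1-C7 is 0.05 Å shorter than the calculated value and counts as a hit. The bond on the methylene side shows C4-C9 measuring 2.48 Å. The forecast of 2.20 Å for C4-C9 is 0.28 Å shorter than the calculated value. Set side by side, C1-C7 at the transition state, 2.45 Å, and C4-C9, 2.48 Å, are about the same. For scale, the closed ring has C1-C7 measuring 1.51 Å at the product end of the path and C4-C9 measuring 1.51 Å.

Lengths are one measure of a bond, and electron sharing is another. Here charges are IAO charges and bond orders are Wiberg bond orders in the IAO basis, at B3LYP-D3(BJ)/def2-SVP. The new bonds stand at a bond order of 0.21 for C1-C7 at the transition state and a bond order of 0.20 for C4-C9. The two bonds to N8 show a bond order of 1.29 for C1-N8 and a bond order of 1.34 for C4-N8, and the alkyne carbons show a bond order of 2.62 for C7-C9. The two forming bonds have made 19% of their change in bond order on average. On the look of the transition state, the blind forecast that the transition state would be early holds: the transition state is early. Along the path C1-C7 and C4-C9 change together, and along the path the bonds change in one stage.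

Which way does electron density move as the partners meet? The gap from the HOMO of partner A to the LUMO of partner B at B3LYP-D3(BJ)/def2-SVP, 4.5 eV, is smaller than the gap from the HOMO of partner B to the LUMO of partner A at B3LYP-D3(BJ)/def2-SVP, 6.8 eV. Partner A has given up 0.14 e of charge at the transition state, and partner B has taken up 0.14 e of charge at the transition state.

That leaves the energies, and for these what follows is free energy (low modes after Grimme, 1 M) at ωB97M-V/def2-TZVP on geometries from B3LYP-D3(BJ)/def2-SVP in the gas phase, with each barrier counted from the separated molecules, wherever nothing else is named. Bending the partners into shape costs energy on both sides: the electronic distortion energy of partner A at B3LYP-D3(BJ)/def2-SVP in the gas phase, 6.3 kcal/mol, and that of partner B, 5.8 kcal/mol, are about the same. Against that stands an electronic interaction energy of -14.8 kcal/mol between the two distorted partners at the transition state at B3LYP-D3(BJ)/def2-SVP in the gas phase. Comparing the closed ring with the starting pair, the calculation has a reaction energy that comes to -71.5 kcal/mol in free energy (low modes after Grimme, 1 M) between the separate, relaxed molecules of the two sides at ωB97M-V/def2-TZVP//B3LYP-D3(BJ)/def2-SVP in the gas phase. The climb itself is a barrier that comes to 11.1 kcal/mol in free energy (low modes after Grimme, 1 M) above the separated molecules at ωB97M-V/def2-TZVP//B3LYP-D3(BJ)/def2-SVP in the gas phase. The blind forecast of 19.0 kcal/mol for the barrier in free energy (low modes after Grimme, 1 M) above the separated molecules at ωB97M-V/def2-TZVP//B3LYP-D3(BJ)/def2-SVP in the gas phase lies 7.9 kcal/mol over the calculated value.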